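Notes to self on this step: `C=C/[CH:7]=[N+:1](\C)[CH2-:9].C[C:2](CC#N)=[CH2:8]>>C=C[C@H:7]1[N:1](C)[CH2:9][CH2:8][C@:2]1(C)CC#N`.

On seeing these structures the forecaster thought that the dipole would be high-lying and reactive, so that even an alkene without an activating group should add readily.

The step drawn here, read from left to right, is a 1,3-dipolar cycloaddition of an azomethine ylide to an alkene.

Partner A is `C=C/[CH:7]=[N+:1](/[CH2-:9])C`, which bears N1, C7 and C9, and partner B is `[CH2:8]=[C:2](C)CC#N`, which bears C2 and C8.

Reading the drawing: partner A has N1 between C7 and C9, with a methyl group on N1, a vinyl group on C7, and C9 as a bare methylene end. As drawn, N1 carries the plus charge and C9 the minus charge. Partner B has the double bond C2-C8. C8 is an unsubstituted methylene end, and C2 bears a methyl group and a cyanomethyl group. Two bonds form, C7-C2 and C9-C8, and C7-N1 and C2-C8 each drop to a single bond. The product has a five-membered ring made of N1, C7, C2, C8 and C9, and C2 is now a quaternary carbon.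

The forecaster expected the two new bonds to form unevenly. It reasoned that the pairing of the two unsubstituted ends, C9 and C8, would be the easier one and that this bond should be the shorter at the transition state. C7-C2 was thought to trail it, since that bond would join the vinyl-bearing end to the fully substituted alkene carbon. The forecaster argued that turning a reactive dipole into a saturated ring would be strongly exothermic and that the transition state should therefore be early, with both new bonds still long. For the barrier, the forecaster weighed in two things: it reasoned that the intrinsic reactivity of the dipole would be offset by the cost of building the quaternary carbon at C2.

Now the calculation. The path runs in one stage. Start at the far end with the finished ring, where the new bonds come out as C7-C2 measuring 1.59 Å at the product end of the path and C9-C8 measuring 1.55 Å. Back up the path, the optimised structure has C7-C2 measuring 2.60 Å at the transition state. The forecast of 2.45 Å for C7-C2 came out 0.15 Å too short, which counts as a hit. The other new bond comes out as C9-C8 measuring 2.29 Å. The forecast of 2.15 Å for C9-C8 came out 0.14 Å too short, which counts as a hit.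

Lengths alone leave open how far the bonding has changed, so bond orders are the next thing to look at. Bond orders are Wiberg bond orders in the IAO basis and charges are IAO charges, at B3LYP-D3(BJ)/def2-SVP. The two forming bonds appear as C7-C2 with a bond order of 0.20 at the transition state and C9-C8 with a bond order of 0.33. Beside them stand C7-N1 with a bond order of 1.26, C2-C8 with a bond order of 1.59 and N1-C9 with a bond order of 1.31. Put as progress, C7-C2 stands at 21% of its change in bond order, and C9-C8 stands at 33% of its change in bond order. On average the two forming bonds stand at 27% of their change in bond order. As to where the saddle point lies along the path, the blind forecast that the transition state would be early holds: the transition state is early.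

Next, the charge. Partner A has given up 0.14 e of charge at the transition state, and partner B has taken up 0.14 e of charge at the transition state. The carbon ends of partner A start from a charge of -0.19 e on C7 at the reactant end of the path and a charge of -0.31 e on C9. Next to them stand a charge of -0.13 e on C7 at the transition state and a charge of -0.24 e on C9. Partner B starts from a charge of 0.04 e on C2 at the reactant end of the path and a charge of -0.32 e on C8, and then come a charge of -0.01 e on C2 at the transition state and a charge of -0.32 e on C8. For the frontier orbitals of the two partners, the gap from the HOMO of partner B to the LUMO of partner A at B3LYP-D3(BJ)/def2-SVP, 6.5 eV, is larger than the gap from the HOMO of partner A to the LUMO of partner B at B3LYP-D3(BJ)/def2-SVP, 4.1 eV.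

That leaves the energies. The setting, unless another is named: electronic energy, ωB97M-V/def2-TZVP//B3LYP-D3(BJ)/def2-SVP, the gas phase, with a barrier measured from the separated molecules. Bending the partners into their saddle-point shapes has a price: the electronic distortion energy of partner A at B3LYP-D3(BJ)/def2-SVP in the gas phase, 6.9 kcal/mol, and that of partner B, 6.8 kcal/mol, are about the same. Against that price stands an electronic interaction energy of -19.4 kcal/mol between the two distorted partners at the transition state at B3LYP-D3(BJ)/def2-SVP in the gas phase. The step as a whole comes with a -70.4 kcal/mol reaction energy between the separate, relaxed molecules of the two sides, in electronic energy at ωB97M-V/def2-TZVP//B3LYP-D3(BJ)/def2-SVP in the gas phase. The climb from the bound pair comes out as a barrier of 6.9 kcal/mol above the complex of the two partners, in electronic energy at ωB97M-V/def2-TZVP//B3LYP-D3(BJ)/def2-SVP in the gas phase. Last comes the number for the whole approach, a barrier of -2.2 kcal/mol above the separated molecules, in electronic energy at ωB97M-V/def2-TZVP//B3LYP-D3(BJ)/def2-SVP in the gas phase. The blind forecast of 13.0 kcal/mol for the barrier in electronic energy above the separated molecules at ωB97M-V/def2-TZVP//B3LYP-D3(BJ)/def2-SVP in the gas phase came out 15.2 kcal/mol too high.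

Counted from the separated molecules this barrier is negative: the two first bind to a complex 9.1 kcal/mol below them, and the saddle point still lies below where they started.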